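Two groups stand on the ring of the reactant in `COC(=O)[C:6]1=[C:3](OC(C)=O)[O:10][C:4](=[O:1])[C:9]1=[O:5]>>COC(=O)[C:6]([C:3](OC(C)=O)=[O:10])=[C:9]=[O:5].[C-:4]#[O+:1]`: a methyl ester group on C6 and an acetoxy group on C3.

The step drawn here, read from left to right, is a loss of carbon monoxide from a furan-2,3-dione to an alpha-oxoketene.

What does the reactant look like around those two carbons? The molecule `COC(=O)[C:6]1=[C:3](OC(C)=O)[O:10][C:4](=[O:1])[C:9]1=[O:5]` is a five-membered ring of O10, C4, C9, C6 and C3, and none of these ring atoms carries a hydrogen. C6-C3 is the double bond of the ring. C4 is a lactone carbonyl carbon, double-bonded to O1 and joined to O10 and C9. C9 is a ketone carbon, double-bonded to O5 and joined to C6.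

Which atoms leave the ring? C4 and O1 depart as `[C-:4]#[O+:1]`. The two bonds that break are O10-C4 and C4-C9. In that product, C4-O1 is drawn as a triple bond, with a negative formal charge on C4 and a positive one on O1.

What do the remaining ring atoms become? They form the open chain `COC(=O)[C:6](=[C:9]=[O:5])[C:3](=[O:10])OC(C)=O`. C9-C6 rises to a double bond, and C9 is then the ketene carbon, flanked by C6 and O5. C6-C3 drops to a single bond. O10-C3 rises to a double bond, and C3 is then a carbonyl carbon bearing the acetoxy group. C6 has three carbon neighbours in this product: the ester carbon, C3 and C9.

A barrier is counted from the reactant at its lowest located minimum; barriers are told in electronic energy, at B3LYP-D3(BJ)/def2-SVP; a solvent model enters by single points alone, on the geometries optimised in the gas phase.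

In the gas phase this step's barrier is 21.4 kcal/mol; in a conductor-like polarizable continuum model of acetonitrile it is 23.8 kcal/mol: a change of +2.4 kcal/mol.

Across the 368 steps counted in this class, the barrier shifts by a median of +3.1 kcal/mol, in eight of ten steps by +1.8 kcal/mol to +3.7 kcal/mol; this step, itself counted, lies within that span.

As for a further step of this class, add 3.1 kcal/mol to the value in the gas phase, and the result estimates that step's barrier in the conductor-like model of acetonitrile, plus or minus 1.3 kcal/mol (so far does the span reach from its median); no error of a continuum model is in that margin, only the spread of the shift.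

For the step at hand, 21.4 kcal/mol plus 3.1 kcal/mol gives 24.5 kcal/mol, while the conductor-like model of acetonitrile gives 23.8 kcal/mol; the two lie 0.7 kcal/mol apart, inside the margin; with nothing added the gap would be 2.4 kcal/mol.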